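`c1ccc([CH:4]=[N+:1]=[N-:3])cc1.COC[CH:9]=[CH2:8]`

Five atoms make up the ring in which everything happens here: C4, N1 and N3 from the diazo compound `c1ccc([CH:4]=[N+:1]=[N-:3])cc1`, and C8 and C9 from the allyl ether `COC[CH:9]=[CH2:8]`. C4 carries the phenyl group and one hydrogen. N1 sits in the middle of the diazo unit with a formal positive charge, and N3 is the terminal nitrogen with the formal negative charge. On the alkene side, C8 is the unsubstituted methylene end and C9 bears the methoxymethyl arm.

The product `COC[C@H:9]1[N:3]=[N:1][C@H:4](c2ccccc2)[CH2:8]1` is a five-membered ring holding those same atoms. Reading the drawings, two bonds form. C4-C8 is a new bond joining the benzylic carbon to the methylene end. N3-C9 is a new bond joining the terminal nitrogen to the substituted alkene carbon. C4-N1 drops to a single bond, and C8-C9 drops to a single bond too. The two nitrogens stay joined in the ring, drawn as a double bond, and both formal charges are gone.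

That leaves the questions a drawing cannot answer. How high is the climb? Where along the path does the top lie? How many stages does the path have? And how far has each of the two new bonds come at a given point?

Two conventions are needed for reading what comes next. On the electronic side, by bond order is meant the Wiberg bond order in the IAO basis, by charge the IAO charge. On the energy side, the level is B3LYP-D3(BJ)/def2-SVP in the gas phase and the energies are given in electronic energy, unless something else is named; a barrier is counted from the complex of the two partners.

Begin at the reactant end and look at the two gaps that have to close, from C4 across to C8 and from N3 across to C9. In the calculation, at 3% of the stretch of the path in which the bonds change the electronic energy at B3LYP-D3(BJ)/def2-SVP in the gas phase is 9.0 kcal/mol above the complex of the two partners, with C4-C8 at 2.66 Å (bond order 0.06), N3-C9 at 2.62 Å (0.05).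

The next thing to look for is the top of the hill and the state of the same two contacts there. The computed path shows that at 40% of that stretch the energy is 17.3 kcal/mol, with C4-C8 at 2.22 Å (bond order 0.35), N3-C9 at 2.27 Å (0.30). On its location, judged by how far the bond changes have come, the transition state is early. The climb comes out as a barrier of 17.3 kcal/mol in electronic energy above the complex of the two partners at B3LYP-D3(BJ)/def2-SVP in the gas phase. Re-evaluating the energy on the same geometries returns a barrier of 19.1 kcal/mol in electronic energy above the complex of the two partners at ωB97M-V/def2-TZVP//B3LYP-D3(BJ)/def2-SVP in the gas phase.

How do the two new bonds progress? For the carbon-carbon contact, C4-C8 is half changed at 48% of the stretch of the path in which the bonds change. For the nitrogen-carbon contact, N3-C9 is half changed at 54% of that stretch. As to the number of stages, the path has a single stage.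

What remains is the product end, where the ring is drawn closed and the thing to check is the pair of new ring bonds and the energy that goes with them. Here the calculation finds that at 99% of the stretch of the path in which the bonds change the electronic energy at B3LYP-D3(BJ)/def2-SVP in the gas phase is 18.1 kcal/mol below the complex of the two partners, with C4-C8 at 1.58 Å (bond order 0.95), N3-C9 at 1.63 Å (0.89).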